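`COC(=O)Cc1ccc(-[c:6]2[n:3][s:5][c:4](=O)[o:8]2)s1`

The reactant carries a thienyl ring, and the far end of that ring bears a side chain with a methyl ester. It also contains a five-membered heterocycle. The thienyl ring is attached to C6, N3 lies between C6 and S5, and C4 sits between S5 and O8 and carries the exocyclic carbonyl oxygen. The step as drawn is `COC(=O)Cc1ccc(-[c:6]2[n:3][s:5][c:4](=O)[o:8]2)s1>>COC(=O)Cc1ccc([C:6]#[N+:3][S-:5])s1.O=[C:4]=[O:8]`. Two ring bonds break, C6-O8 and S5-C4. The thienyl ring stays on C6 in a chain of three atoms with N3 and S5, while C4 leaves with O8 and the carbonyl oxygen as carbon dioxide.

As drawn, from left to right, this step is a loss of carbon dioxide from a 1,3,4-oxathiazol-2-one to a nitrile sulfide.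

The forecaster pictured a cyclic shift of electrons through a distorted ring. The forecaster reasoned that the thienyl ring on C6 would stabilize the developing dipole and lower the barrier a little. It thought that carbon dioxide and a triple bond would repay the two strong ring bonds. It expected the high-energy dipole to eat much of that gain. On electronic energy alone the step should be downhill.

How high is the saddle point, and in which kind of energy? A convention comes first: barriers are counted from the reactant at its lowest located minimum; unless something else is named they are given in electronic energy, in the gas phase, at ωB97M-V/def2-TZVP//B3LYP-D3(BJ)/def2-SVP. The calculation arrives at a barrier in electronic energy above the reactant at its lowest located minimum at ωB97M-V/def2-TZVP//B3LYP-D3(BJ)/def2-SVP in the gas phase that comes to 40.8 kcal/mol. As for the height of this saddle point, the blind forecast of 33.0 kcal/mol for the barrier in electronic energy above the reactant at its lowest located minimum at ωB97M-V/def2-TZVP//B3LYP-D3(BJ)/def2-SVP in the gas phase came out 7.8 kcal/mol too low.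

The kinds of energy can now be taken in turn, beginning from that bare electronic value. Zero-point energy brings a barrier in electronic energy with zero-point energy above the reactant at its lowest located minimum at ωB97M-V/def2-TZVP//B3LYP-D3(BJ)/def2-SVP in the gas phase that comes to 38.8 kcal/mol. The enthalpy of activation is the heat content of the saddle point minus that of the reactant, with zero-point and thermal energy included in both. For the enthalpy, the calculation has a barrier in enthalpy above the reactant at its lowest located minimum at ωB97M-V/def2-TZVP//B3LYP-D3(BJ)/def2-SVP in the gas phase that comes to 39.3 kcal/mol. The harmonic treatment of free energy yields a barrier in free energy (harmonic, 1 atm) above the reactant at its lowest located minimum at ωB97M-V/def2-TZVP//B3LYP-D3(BJ)/def2-SVP in the gas phase that comes to 37.7 kcal/mol. Treating the low modes after Grimme gives a barrier in free energy (low modes after Grimme, 1 atm) above the reactant at its lowest located minimum at ωB97M-V/def2-TZVP//B3LYP-D3(BJ)/def2-SVP in the gas phase that comes to 38.0 kcal/mol. A change of standard state brings a barrier in free energy (harmonic, 1 M) above the reactant at its lowest located minimum at ωB97M-V/def2-TZVP//B3LYP-D3(BJ)/def2-SVP in the gas phase that comes to 37.7 kcal/mol for the harmonic treatment and a barrier in free energy (low modes after Grimme, 1 M) above the reactant at its lowest located minimum at ωB97M-V/def2-TZVP//B3LYP-D3(BJ)/def2-SVP in the gas phase that comes to 38.0 kcal/mol for the treatment of low modes.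

The count so far starts from the reactant at its lowest located minimum. The minimum at the reactant end of the path is a starting point of its own, and from it the calculation has a barrier in electronic energy above the minimum at the reactant end of the path at ωB97M-V/def2-TZVP//B3LYP-D3(BJ)/def2-SVP in the gas phase that comes to 40.8 kcal/mol.

Where does the step lead? The path ends at a reaction energy of 17.3 kcal/mol in electronic energy between the minima at the two ends of the path at ωB97M-V/def2-TZVP//B3LYP-D3(BJ)/def2-SVP in the gas phase. The same minima give a reaction energy of 7.5 kcal/mol in electronic energy between the minima at the two ends of the path at B3LYP-D3(BJ)/def2-SVP in the gas phase. The relaxed molecules come to a reaction energy of 21.7 kcal/mol in electronic energy between the separate, relaxed molecules of the two sides at ωB97M-V/def2-TZVP//B3LYP-D3(BJ)/def2-SVP in the gas phase. The blind forecast of -9.0 kcal/mol for the reaction energy in electronic energy between the separate, relaxed molecules of the two sides at ωB97M-V/def2-TZVP//B3LYP-D3(BJ)/def2-SVP in the gas phase came out 30.7 kcal/mol too low.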